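Which bonds are made and broken in `CC(=O)OC[N+:8]([B-:1](F)(F)[CH2:9][CH:2]=[CH2:4])=[CH2:5]>>CC(=O)OC[N:8]([B:1](F)F)[CH2:5][CH2:4][CH:2]=[CH2:9]`, and how large is the barrier of this step? C4-C5 has to form and C9-B1 has to break. As drawn, from left to right, this step is a transfer of the allyl group from boron to the imine carbon within the adduct of an allylborane with an imine, over a ring of six, giving an aminoborane. The reactant `[CH2:4]=[CH:2][CH2:9][B-:1](F)(F)[N+:8](=[CH2:5])COC(C)=O` has a formal negative charge on B1 and a formal positive charge on N8, and these two atoms are bonded to each other. B1 also bears two fluorine atoms and the allyl group, attached through its methylene carbon C9; the chain runs on to C2 and the terminal carbon C4, with C2 and C4 doubly bonded. N8 is doubly bonded to C5, a methylene end, and its remaining substituent is an acetoxymethyl group. The terminal carbon C4 is the atom that bonds to C5. C2-C9 rises to a double bond, C4-C2 drops to a single bond and N8-C5 drops to a single bond. At the saddle point the ring of the reacting atoms is a chair. In the product `[CH2:9]=[CH:2][CH2:4][CH2:5][N:8](COC(C)=O)[B:1](F)F`, B1 has three neighbours, the two fluorine atoms and N8, and neither B1 nor N8 carries a formal charge. N8 now bears a butenyl chain through C5, and C9 is the free vinyl end of that chain. Both barriers start from the reactant at its lowest located minimum; B3LYP-D3(BJ)/def2-SVP is the level of geometries, harmonic frequencies and energies alike; the gas is ideal, 1 atm, 298.15 K; in this class one molecule passes through the saddle point. The Gibbs free energy of activation is the electronic barrier plus the changes in zero-point energy and thermal enthalpy, plus the entropy term, which is minus the temperature times the change in entropy. +1.5 kcal/mol: that is the correction of this step, whose barrier is 3.1 kcal/mol in electronic energy and 4.6 kcal/mol in free energy. One molecule keeps its translation and nearly all its rotation: the entropy term alone comes to +1.9 kcal/mol. The corrections of 192 counted steps of the class have a median of +1.6 kcal/mol; four fifths lie from +1.0 kcal/mol to +2.4 kcal/mol; the step told here lies inside that range. To estimate a further step of this class, add 1.6 kcal/mol to its electronic barrier and expect to be within 0.8 kcal/mol, as for at least four in five counted steps. On this step the rule predicts 4.7 kcal/mol, the calculation finds 4.6 kcal/mol, 0.1 kcal/mol away, inside the margin.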